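What could the forecaster see, and what was hidden from it? It had the two drawn structures, `C[c:3]1o[c:4](=O)[nH:8][c:9]1N` and `[H]/[N:8]=[C:9](\N)[C:3]1(C)O[C:4]1=O`, the list of bonds that change, and the method. It had no number at all.

The drawing itself says this. A ring of five atoms holds C3, an oxygen, C4, N8 and C9. C4-C3 forms and N8-C4 breaks, so C4 ends in a ring of three atoms with C3 and the oxygen. C3 keeps its methyl group. N8-C9 rises to a double bond, and C9-C3 drops to a single bond. The reacting atoms C3, C4, N8 and C9 make up a ring of four atoms at the transition state.

From there the forecaster reasoned that the step would be uphill throughout. It reasoned that the reactant would give up the delocalization of its ring, and that the small ring of the product would be costly to make. The amino group on C9 and the ring oxygen on C3 were expected to help, but the forecaster judged that this help would not make up for the loss. The forecaster concluded that the product should lie high above the reactant, so the transition state should look like the product. It therefore expected the new carbon-carbon bond to be largely made and the carbon-nitrogen bond to be well stretched. The forecaster thought that the breaking of a strong bond in a conjugated ring should demand a very high thermal barrier.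

What has to be known before any of this can be tested? The geometry of the saddle point comes before everything else. The calculation gives C4-C3 at 1.69 Å and N8-C4 at 1.78 Å at the transition state, with a single imaginary frequency of 604i cm-1. For reference, the calculation puts C4-C3 measuring 1.46 Å at the product end of the path, and N8-C4 measuring 1.38 Å at the reactant end of the path.

Distances alone do not say how far a bond has gone, so a second yardstick is needed. On that yardstick, the bond orders are of Wiberg's kind, in the IAO basis and the charges are IAO charges, at B3LYP-D3(BJ)/def2-SVP. The calculation finds a bond order of 0.53 for C4-C3 at the transition state and a bond order of 0.53 for N8-C4. As a share of the whole journey, the two forming and breaking bonds have made 56% of their change in bond order on average. How do the two bonds stand to each other? According to the calculation, along the path C4-C3 and N8-C4 change together, and the path runs in one stage. The calculation also yields a synchronicity of 0.97 at the transition state.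

How high is the saddle point, and where does the path end? A convention is needed here: unless something else is named, an energy here is an electronic energy at ωB97M-V/def2-TZVP on geometries from B3LYP-D3(BJ)/def2-SVP in the gas phase, and a barrier is counted from the minimum at the reactant end of the path. The calculation gives a barrier of 68.7 kcal/mol in electronic energy above the minimum at the reactant end of the path at ωB97M-V/def2-TZVP//B3LYP-D3(BJ)/def2-SVP in the gas phase. For the far end of the path it gives a reaction energy of 34.9 kcal/mol in electronic energy between the minima at the two ends of the path at ωB97M-V/def2-TZVP//B3LYP-D3(BJ)/def2-SVP in the gas phase.

Now the guesses, one by one. On the height: the blind forecast of 55.0 kcal/mol for the barrier in electronic energy above the minimum at the reactant end of the path at ωB97M-V/def2-TZVP//B3LYP-D3(BJ)/def2-SVP in the gas phase came out 13.7 kcal/mol too low. On the forming bond: the blind forecast of 1.80 Å for C4-C3 at the transition state came out 0.11 Å too long, which counts as a hit. On the breaking bond: the forecast of 2.00 Å for N8-C4 came out 0.22 Å too long. On the place of the saddle point along the path: the blind forecast that the transition state would be late does not hold: the transition state is central.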